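`C/[CH:8]=[CH:7]/[CH:9]=[CH2:2].O=C[C:5](F)=[CH2:1]`

What happens to the barrier when the methyl group on C8 of the diene gives way to a trifluoromethyl group? We begin with the methyl member as drawn: `C/[CH:8]=[CH:7]/[CH:9]=[CH2:2].O=C[C:5](F)=[CH2:1]>>C[C@H:8]1[CH:7]=[CH:9][CH2:2][CH2:1][C@@:5]1(F)C=O`. The diene there is `C=C/C=C/C` and the aldehyde is `C=C(F)C=O`. In the other member the diene is `C=C/C=C/C(F)(F)F`, and the aldehyde stays as it is.

Reading the drawing, C2-C1 forms and C8-C5 forms, so a six-membered ring closes. C1-C5 drops to a single bond, C2-C9 and C7-C8 drop to single bonds, and C9-C7 rises to a double bond. The varied group sits on C8, an atom that gains a bond, while C2 at the other end of the diene carries only hydrogens.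

That leaves us with some open questions. How high is the barrier in each member? Which of the two new bonds has come further at the transition state, and does the answer differ between the members? What charges sit on C8 and on its new neighbour C5?

We start with the energy. Unless the sentence names something else, read every energy as electronic energy at ωB97M-V/def2-TZVP on geometries from B3LYP-D3(BJ)/def2-SVP in the gas phase and every barrier as measured from the separated molecules. Changing nothing but the group on C8, we find that from the methyl member to the trifluoromethyl member the barrier in electronic energy above the separated molecules at ωB97M-V/def2-TZVP//B3LYP-D3(BJ)/def2-SVP in the gas phase goes up by 1.4 kcal/mol, from 16.5 kcal/mol to 17.9 kcal/mol.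

Now we turn to each transition state. By bond order is meant the Wiberg bond order in the IAO basis, by charge the IAO charge, at B3LYP-D3(BJ)/def2-SVP. Placed on the path, the transition state is early in both members. We take the bond at the substituted atom, C8-C5, and ask how it stands against C2-C1. For these two bonds, C2-C1 is further along than C8-C5 at the transition state of the methyl member, and C2-C1 is further along than C8-C5 at the transition state of the trifluoromethyl member. Side by side, the two members are about the same in the share of its change in bond order that C2-C1 has made, the share of its change in bond order that C8-C5 has made, the charge on C2 and the charge on C1, all at the transition state.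

Then we read the atoms of C8-C5 one at a time. The charge on C8 at the transition state of the methyl member, -0.09 e, is more positive than that at the transition state of the trifluoromethyl member, -0.20 e. On the other atom of that bond, the charge on C5 at the transition state of the methyl member, 0.21 e, is more negative than that at the transition state of the trifluoromethyl member, 0.24 e.

Where does the step end? The reaction energy in electronic energy between the separate, relaxed molecules of the two sides at ωB97M-V/def2-TZVP//B3LYP-D3(BJ)/def2-SVP in the gas phase for the methyl member, -46.2 kcal/mol, and that for the trifluoromethyl member, -45.8 kcal/mol, are about the same.

Back to the barrier once more: the barrier in electronic energy above the separated molecules at B3LYP-D3(BJ)/def2-SVP in the gas phase for the methyl member, 8.5 kcal/mol, and that for the trifluoromethyl member, 9.4 kcal/mol, are about the same.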